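Question: for the endo addition of `[CH2:2]=[CH:1]/[CH:3]=[CH:8]/F` to `CC(=O)/[CH:9]=[CH:4]/C(F)(F)F`, with the ketone's carbonyl group s-cis to the reacting double bond beside it, how high is the barrier, how long are the two new bonds at the saddle point, and where on the path does that saddle point lie?

The forecaster thought at once of a cycloaddition that should close the six-membered ring of the product in a single event. The forecaster reasoned that the ketone and the trifluoromethyl group both pull electrons out of the alkene of the enone, and it reasoned that the carbon bearing the trifluoromethyl group should be the most electrophilic one. The fluorine on the other molecule was expected to push electron density toward the remote methylene end, and the fluorinated carbon itself was expected to stay poor in electrons. The forecaster argued that the given pairing of ends should let push and pull partly cancel, so that the two new bonds would differ only moderately in length. The contact between the fluorine and the trifluoromethyl group was expected to keep their two carbons apart, so the bond between them should be the longer of the two. The bond from the methylene end to the carbon next to the ketone should then be the shorter one. For the energy, the forecaster reasoned that the doubly substituted alkene should keep the electronic cost down, while the entropy price of joining two molecules and the fluorine contact would add to the free energy. The forecaster judged that both new bonds would still be long and the four-carbon unit only partly bent, so the saddle point should sit around the middle of the path.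

Now the structures with their labels. In the naming used from here on, partner A is `[CH2:2]=[CH:1]/[CH:3]=[CH:8]/F`, which bears C1, C2, C3 and C8, and partner B is `CC(=O)/[CH:9]=[CH:4]/C(F)(F)F`, which bears C4 and C9. As drawn, C2-C9 forms and C8-C4 forms, and these two new bonds close the ring. C1-C3 rises to a double bond, while C2-C1, C3-C8 and C9-C4 each drop to a single bond. The reacting atoms form a ring of six atoms at the saddle point.

The geometry comes next, one bond at a time. The optimised saddle point has C2-C9 measuring 2.34 Å at the transition state. On that distance, the forecast of 2.22 Å for C2-C9 is 0.12 Å shorter than the calculated value and counts as a hit. The other new bond appears with C8-C4 measuring 2.19 Å. The forecast of 2.38 Å for C8-C4 is 0.19 Å longer than the calculated value. The guess that C8-C4 would be the longer new bond and C2-C9 the shorter does not hold.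

How far have the bonds come? A word on terms: by bond order is meant the Wiberg bond order in the IAO basis, by charge the IAO charge, at B3LYP-D3(BJ)/def2-SVP. By that count, C2-C9 has covered 29% of the way to its product bond order at the transition state, and C8-C4 has covered 37% of the way to its product bond order. For the pair, the two forming bonds have made 33% of their change in bond order on average. As to the place of the saddle point on the path, the blind forecast that the transition state would be central does not hold: this is an early transition state.

What remains is the energy. The convention: the level is ωB97M-V/def2-TZVP//B3LYP-D3(BJ)/def2-SVP in the gas phase and the energies are given in free energy (low modes after Grimme, 1 M), unless something else is named; a barrier is counted from the separated molecules. The calculation finds a barrier of 28.9 kcal/mol in free energy (low modes after Grimme, 1 M) above the separated molecules at ωB97M-V/def2-TZVP//B3LYP-D3(BJ)/def2-SVP in the gas phase. Set against this number, the blind forecast of 26.5 kcal/mol for the barrier in free energy (low modes after Grimme, 1 M) above the separated molecules at ωB97M-V/def2-TZVP//B3LYP-D3(BJ)/def2-SVP in the gas phase lies 2.4 kcal/mol under the calculated value.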